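`COc1ccccc1[S@@:1](=[O:7])[S:3][CH3:4]>>COc1ccccc1[S:1][OH:7].[S:3]=[CH2:4]`

`Brc1ccc([S@:1]([S:3][CH3:4])=[O:7])cc1>>[CH2:4]=[S:3].Brc1ccc([S:1][OH:7])cc1`

Read from left to right, both reactions drawn here are of one class: each is a syn elimination of a thiosulfinate over five centres, giving a thiocarbonyl compound and a sulfenic acid.

Both members share one reacting core: S1 carries O7 and is bonded to S3, and S3 carries the methyl carbon C4, with H4 as one of its three hydrogens. Each reactant is a thiosulfinate in which S1 also holds an aromatic ring. H4 is transferred from C4 to O7: the H4-O7 bond forms, while H4-C4 and S3-S1 break. C4-S3 rises to a double bond. O7 is drawn with a double bond to S1 in the reactant and with a single bond to S1 in the product. The products of both reactions are the thiocarbonyl compound made up of S3 and the methylene carbon C4, and a sulfenic acid in which the former H4 is bonded to O7 and O7 to S1. The one group that is changed is the aryl group on S1, an atom that loses its bond to S3. In the 2-methoxyphenyl member the ring carries a methoxy group on the carbon next to the one bonded to S1; in the 4-bromophenyl member it carries a bromine atom on the ring carbon opposite that one. Both substituents stand on the aromatic ring, outside the set of reacting atoms.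

Two barriers that lie 1.0 kcal/mol or less apart count as too close to call; each structure is the one optimised at B3LYP-D3(BJ)/def2-SVP, whatever the level of its energy; a barrier means, for both members, the height above the reactant at its lowest located minimum; the barriers are given in electronic energy, in the gas phase. At B3LYP-D3(BJ)/def2-SVP the barrier is 17.6 kcal/mol for the 2-methoxyphenyl member and 18.3 kcal/mol for the 4-bromophenyl member; with 0.7 kcal/mol between the two, the barriers are too close to call. At B3LYP-D3(BJ)/def2-TZVP the calculation gives 25.3 kcal/mol for the 2-methoxyphenyl member and 26.4 kcal/mol for the 4-bromophenyl member; the gap is 1.1 kcal/mol, and the lower barrier is the 2-methoxyphenyl member's. The 2-methoxyphenyl member's barrier moves by +7.7 kcal/mol from B3LYP-D3(BJ)/def2-SVP to B3LYP-D3(BJ)/def2-TZVP, the 4-bromophenyl member's by +8.1 kcal/mol: the gap (the 4-bromophenyl member's barrier less the 2-methoxyphenyl member's) goes from +0.7 kcal/mol to +1.1 kcal/mol and so moves by 0.4 kcal/mol. For the 87 pairs counted in this class, which 71 reactions make up, the sizes of the moves have these medians: 7.9 kcal/mol for a barrier, 0.3 kcal/mol for a gap; for eight of ten gaps the move is 0.8 kcal/mol or less; the order that is called at B3LYP-D3(BJ)/def2-SVP, in 39 pairs, stands at B3LYP-D3(BJ)/def2-TZVP in 34, is turned round in 1 and is too close to call in 4; this pair is among those counted. With a further pair of the class in view, take the gap at B3LYP-D3(BJ)/def2-SVP as the estimate of the gap at B3LYP-D3(BJ)/def2-TZVP, usually to within 0.8 kcal/mol; the barriers themselves move at least twice as far: 7.9 kcal/mol in the median against 0.3 kcal/mol; what is counted is what the change of level does to a pair's gap, not the error of either level. With 0.4 kcal/mol, the move of this pair's gap lies within the allowance of 0.8 kcal/mol; too close to call at B3LYP-D3(BJ)/def2-SVP, the pair's order is called at B3LYP-D3(BJ)/def2-TZVP: the 2-methoxyphenyl member has the lower barrier.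

How often such an estimate holds was counted on some computed cases of the class; for further cases it may hold less often.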